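`C[CH2:5][OH:9].COC[C:6](C1CCC1)=[O:7]`

Start with what sits on the reacting atoms. In the ketone, C6 is the carbonyl carbon: it carries O7, a cyclobutyl ring and a methoxymethyl group. In the alcohol, C5 carries O9, a methyl group and H5, and O9 carries H9. That is all you have to work with, so write the step down: `C[CH2:5][OH:9].COC[C:6](C1CCC1)=[O:7]>>C[CH:5]=[O:9].COC[C@H:6](C1CCC1)[OH:7]`. As drawn, from left to right, this step is an uncatalysed transfer of two hydrogens from an alcohol to a carbonyl group.

What can you read off the drawing? H5 leaves C5 for C6, and H9 leaves O9 for O7. So H5-C6 and H9-O7 form while H5-C5 and O9-H9 break. C5-O9 rises to a double bond, and C6-O7 drops to a single bond.

Here is what a forecaster would make of it. The forecaster reasoned that two neutral partners with no metal or acid would have to pass both hydrogens through one cyclic arrangement. It judged that transfer to be demanding. It reasoned that the hydride would leave a weakly activated carbon and arrive at a carbon of limited electrophilicity. The forecaster guessed a figure for the barrier from this. The forecaster expected H5-C5 to weaken before H5-C6 became substantial. It reasoned that a step close to thermoneutral with both hydrogens roughly midway would have a central transition state. It expected the path to run as one continuous stage through a single saddle point.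

Now to the path itself. The bond orders are of Wiberg's kind, in the IAO basis and the charges are IAO charges. Unless the sentence names something else, read every energy as electronic energy at B3LYP-D3(BJ)/def2-SVP in the gas phase and every barrier as measured from the complex of the two partners. Put your eye on H5 and H9: once 5% of the stretch of the path in which the bonds change lies behind, the electronic energy at B3LYP-D3(BJ)/def2-SVP in the gas phase has come to 9.0 kcal/mol above the complex of the two partners; H5-C6 measures 1.94 Å (bond order 0.04), H9-O7 measures 1.67 Å (0.10), H5-C5 measures 1.11 Å (0.89), O9-H9 measures 0.98 Å (0.77).

Where does the transition state lie? The transition state is reached at 47% of the stretch of the path in which the bonds change. The blind forecast that the transition state would be central holds: judged by how far the bond changes have come at the transition state, 50% on average (under 40% early, over 60% late), the transition state is central; the per cent of the stretch says where it lies on the way, which is another measure.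

How high is that point? The calculation gives a barrier that comes to 33.6 kcal/mol in electronic energy above the complex of the two partners at ωB97M-V/def2-TZVP//B3LYP-D3(BJ)/def2-SVP in the gas phase. Beside it stands a barrier that comes to 28.6 kcal/mol in electronic energy above the complex of the two partners at B3LYP-D3(BJ)/def2-SVP in the gas phase. The blind forecast of 38.0 kcal/mol for the barrier in electronic energy above the complex of the two partners at B3LYP-D3(BJ)/def2-SVP in the gas phase turned out 9.4 kcal/mol too high.

And do the bonds change together or one after the other? Along the path H9-O7 and H5-C6 change together, and along the path H5-C5 and O9-H9 change together. The blind forecast that H5-C5 would change before H5-C6 along the path stays open: the calculation does not settle it. As for the shape of the profile, the forecast that the path would run in one stage holds: the path runs in one stage.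

Now look at the former H5 on C6 and the former H9 on O7: once 97% of the stretch of the path in which the bonds change lies behind, the electronic energy at B3LYP-D3(BJ)/def2-SVP in the gas phase has come to 11.1 kcal/mol above the complex of the two partners; H5-C6 measures 1.10 Å (bond order 0.87), H9-O7 measures 0.98 Å (0.78), H5-C5 measures 1.85 Å (0.06), O9-H9 measures 1.74 Å (0.09). From the point at 97% of that stretch the energy has 8.1 kcal/mol yet to fall to the minimum at the product end of the path. The step comes out with a 3.0 kcal/mol reaction energy in electronic energy between the minima at the two ends of the path at B3LYP-D3(BJ)/def2-SVP in the gas phase.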